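Groups at the reacting atoms, read straight off the drawing `C[c:4]1nc[cH:3][n:1][n:9]1.CO[C:5]#[C:7]C>>CO[c:5]1[c:4](C)nc[cH:3][c:7]1C.[N:1]#[N:9]`: C4 carries a methyl group, C5 a methoxy group through its oxygen, C7 a methyl group, and C3 one hydrogen.

The step drawn here, read from left to right, is a Diels-Alder reaction of a triazine or pyridazine with an alkyne in which dinitrogen leaves in the same kinetic step. From the saddle point the path followed at this level leads down to the aromatic ring and dinitrogen and passes the bicyclic adduct's geometry without stopping at a minimum.

Left side: `C[c:4]1nc[cH:3][n:1][n:9]1` is a six-membered ring of three nitrogens and three carbons. N9 and N1 are neighbours, C4 is bonded to N9 and to the unlabelled ring nitrogen, and C3 is bonded to N1 and to the unlabelled ring carbon. Its partner `C[C:7]#[C:5]OC` is an open-chain alkyne, with C5 and C7 joined by the triple bond. Right side: `CO[c:5]1[c:7](C)[cH:3]cn[c:4]1C` is a pyridine, a six-membered ring of five carbons and one nitrogen, and that nitrogen is the unlabelled one from the starting ring. Next to it is `[N:1]#[N:9]`, dinitrogen, made of N1 and N9. Two bonds are new: C4-C5 forms and C3-C7 forms. Two are gone: C4-N9 breaks and N1-C3 breaks, which cuts N1 and N9 out of the ring as one unit. N9-N1, a ring bond on the left, is the triple bond of dinitrogen on the right. C5-C7 is a ring bond of the pyridine. In that ring C5 has a methyl-bearing carbon on each side, C4 and C7.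

Reaction energies are differences between the separate, relaxed molecules of the two sides; both levels are run on one set of geometries, from B3LYP-D3(BJ)/def2-SVP; electronic energies in the gas phase are used throughout. This step's reaction energy reads -101.7 kcal/mol at B3LYP-D3(BJ)/def2-SVP and -101.2 kcal/mol at B3LYP-D3(BJ)/def2-TZVP: the reaction energy shifts by +0.5 kcal/mol. Over 156 counted steps of this class, the shift has its median at +1.0 kcal/mol; 0.0 kcal/mol to +1.7 kcal/mol holds eight of ten; this step, one of those counted, lies inside that span. For a further step in this class, add 1.0 kcal/mol to its reaction energy at B3LYP-D3(BJ)/def2-SVP to estimate the one at B3LYP-D3(BJ)/def2-TZVP, allowing 1.0 kcal/mol, that span's farthest reach from its median; what the margin covers is the shift's spread among the counted steps, not the error of either level. Worked on this step, -101.7 kcal/mol plus 1.0 kcal/mol makes -100.7 kcal/mol; the calculation at B3LYP-D3(BJ)/def2-TZVP has -101.2 kcal/mol, a gap of 0.5 kcal/mol, inside the margin.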